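We begin with what the forecaster could see: the structures, the bonds that change, and the question asked. It could see no number of the calculation. So let us write the reaction on the board as it saw it: `C/[C:2](C1CC1)=[S+:7]\[O-:9].FC(F)(F)[C:5]#[C:4]C(F)(F)F>>C[C@@:2]1(C2CC2)[S:7][O:9][C:4](C(F)(F)F)=[C:5]1C(F)(F)F`. As drawn, from left to right, this step is a 1,3-dipolar cycloaddition of a sulfine (a thiocarbonyl oxide) to an alkyne. Partner A is `C/[C:2](=[S+:7]\[O-:9])C1CC1`, which bears C2, S7 and O9, and partner B is `FC(F)(F)[C:5]#[C:4]C(F)(F)F`, which bears C4 and C5.

Reading the drawing, C2 carries a methyl group and a cyclopropyl group and is double-bonded to S7, and S7 carries O9. S7 has a formal positive charge and O9 a formal negative one. In the other molecule, C4 and C5 are joined by a triple bond, and each carries a trifluoromethyl group. Two bonds form, C2-C5 and O9-C4, so a ring of five atoms closes. C2-S7 drops to a single bond, and C5-C4 drops to a double bond.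

The forecaster reasoned that the sulfine would attack as a nucleophilic dipole on an alkyne made electron-poor by its two trifluoromethyl groups. It expected the occupied orbital of the sulfine to have its largest coefficient on C2, which is probably mistaken, as the largest more likely lies on the oxygen. The forecaster reasoned that C2-C5 should run ahead and O9-C4 should trail, since on that premise oxygen would be the less nucleophilic end, though it is probably the more nucleophilic one. The forecaster expected C2-C5 to stand at the ordinary distance of a forming carbon-carbon bond, and it expected O9-C4 to stay clearly longer. The forecaster pictured the alkyne as not yet strongly bent and the ring as still open, and it concluded that the transition state should be central. The forecaster reasoned that the sulfine must distort and lose its conjugation, and that the fluorinated alkyne should be a strongly activated partner. It judged that the barrier should come from the balance of the two.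

Now we turn to the calculation. The path has a single stage. The saddle point has a single imaginary frequency of 325i cm-1. Its geometry has a C2-C5 distance of 2.52 Å at the transition state. The forecast of 2.15 Å for C2-C5 was 0.37 Å too short. At the oxygen end, the optimised structure has an O9-C4 distance of 1.93 Å. The forecast of 2.45 Å for O9-C4 was 0.52 Å too long. The finished ring has a C2-C5 distance of 1.53 Å at the product end of the path and an O9-C4 distance of 1.34 Å.

By bond order is meant the Wiberg bond order in the IAO basis, by charge the IAO charge, at B3LYP-D3(BJ)/def2-SVP. How far have the bonds come at the saddle point? The two new bonds stand at a bond order of 0.21 for C2-C5 at the transition state and a bond order of 0.39 for O9-C4. The three bonds of the old framework stand at a bond order of 1.34 for C2-S7, a bond order of 2.39 for C5-C4 and a bond order of 1.09 for S7-O9. C2-C5 has made 21% of its change in bond order, and O9-C4 has made 34% of its change in bond order. The blind forecast that C2-C5 would run ahead does not hold: O9-C4 leads. The two forming bonds have made 27% of their change in bond order on average, with a synchronicity of 0.76 at the transition state. The blind forecast that the transition state would be central does not hold: the transition state is early.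

Now we look at the partners as wholes. Partner A has given up 0.19 e of charge at the transition state, and partner B has taken up 0.19 e of charge at the transition state. On the frontier orbitals, the gap from the HOMO of partner A to the LUMO of partner B at B3LYP-D3(BJ)/def2-SVP, 5.0 eV, is smaller than the gap from the HOMO of partner B to the LUMO of partner A at B3LYP-D3(BJ)/def2-SVP, 7.8 eV.

Energies come next on the board. What follows is enthalpy at ωB97M-V/def2-TZVP on geometries from B3LYP-D3(BJ)/def2-SVP in the gas phase wherever nothing else is named, with each barrier counted from the complex of the two partners. What does it cost to bring each partner into shape? The electronic distortion energy of partner A at B3LYP-D3(BJ)/def2-SVP in the gas phase, 12.0 kcal/mol, is smaller than that of partner B, 14.6 kcal/mol. Against that cost stands an electronic interaction energy of -23.1 kcal/mol between the two distorted partners at the transition state at B3LYP-D3(BJ)/def2-SVP in the gas phase. Over the whole step we have a reaction energy of -48.2 kcal/mol in enthalpy between the minima at the two ends of the path at ωB97M-V/def2-TZVP//B3LYP-D3(BJ)/def2-SVP in the gas phase.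

We end with the height of the climb. Keeping the structures of the saddle point and of the minima on both sides as B3LYP-D3(BJ)/def2-SVP gave them, the barrier in enthalpy above the complex of the two partners in the gas phase is 13.0 kcal/mol at B3LYP-D3(BJ)/def2-SVP, 14.8 kcal/mol at M06-2X/6-31G(d), 15.9 kcal/mol at ωB97X-D/def2-SVP, 21.6 kcal/mol at ωB97X-D/def2-TZVP and 18.9 kcal/mol at ωB97M-V/def2-TZVP. The blind forecast of 22.0 kcal/mol for the barrier in enthalpy above the complex of the two partners at ωB97M-V/def2-TZVP//B3LYP-D3(BJ)/def2-SVP in the gas phase was 3.1 kcal/mol too high.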